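`C[C:9]1(C)[O:8][CH:3]=[C:5]1C(=O)C(F)(F)F>>C[C:9](C)=[C:5](C(=O)C(F)(F)F)[CH:3]=[O:8]` and `C[C:9]1(C)[O:8][CH:3]=[C:5]1Oc1ccccc1>>C[C:9](C)=[C:5](Oc1ccccc1)[CH:3]=[O:8]`.

The pair shown is made of two reactions of a single class: from left to right as drawn, a four-electron ring opening of a 2H-oxete each time.

The single change between the two structures is the group on C5: a trifluoroacetyl group in the trifluoroacetyl member, a phenoxy group in the phenoxy member. The trifluoroacetyl group is tied to C5 through its carbonyl carbon, the phenoxy group through its oxygen. Left-hand side, both members: a four-membered ring of O8, C3, C5 and C9, with two methyl groups on C9 and one hydrogen on C3. Right-hand side, both members: no oxete ring, just an open-chain aldehyde with C3 as the aldehyde carbon. The bond changes are the same for the two members, so I note them once. O8-C9 breaks, which opens the ring. O8-C3 rises to a double bond, the aldehyde carbonyl. C5-C9 rises to a double bond, which puts the two methyl groups on an alkene carbon. C3-C5 drops to a single bond. Location of the varied group: directly on C5, on both sides, and C5 is an atom whose bonds change. On the left-hand side C5 is a ring atom, and on the right-hand side it is the alkene carbon bonded to C3.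

Lower means further towards the negative; at 1.0 kcal/mol or less apart, two reaction energies are too close to call; the same structures, optimised at B3LYP-D3(BJ)/def2-SVP, are used for both kinds of energy, and the harmonic frequencies come from that level; the reaction energies compared come from the single level B3LYP-D3(BJ)/def2-SVP, for the gas phase; a reaction energy is, for both members, the difference between the reactant and the product, each at its lowest located minimum, left-hand side subtracted from right-hand side; free energy is meant at 298.15 K, with each molecule as an ideal gas at 1 atm.

The trifluoroacetyl member has a reaction energy of -13.3 kcal/mol in electronic energy, the phenoxy member one of -29.8 kcal/mol: the phenoxy member is lower in reaction energy by 16.5 kcal/mol.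

The reaction energies in free energy are -14.7 kcal/mol (the trifluoroacetyl member) and -31.7 kcal/mol (the phenoxy member), so that the phenoxy member lies 17.0 kcal/mol lower.

Run the phenoxy member's reaction forwards and the trifluoroacetyl member's backwards, on paper: the energy of that exchange is the phenoxy member's reaction energy less the trifluoroacetyl member's.

From electronic energy to free energy, -1.4 kcal/mol is the shift of the trifluoroacetyl member's reaction energy and -1.9 kcal/mol that of the phenoxy member's; the difference reads -16.5 kcal/mol in electronic energy and -17.0 kcal/mol in free energy and so changes by 0.5 kcal/mol.

From 264 reactions of this class 368 pairs were formed and counted: the median shift of a reaction energy is 1.4 kcal/mol in size, the median change of a difference 0.4 kcal/mol; eight in ten differences change by 0.7 kcal/mol or less; a lower member can be named in electronic energy in 303 pairs: in free energy the same member is lower in 290, the other in none, and the call is too close in 13; that count includes this pair.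

In the case of one more pair from this class, the difference in electronic energy is kept as the estimate in free energy, with 0.7 kcal/mol either way covering eight cases out of ten; the ranking is kept in 290 of 303 ranked pairs; single reaction energies are shifted at least twice as much, 1.4 kcal/mol against 0.4 kcal/mol in the median; whether the harmonic treatment is right in itself, these counts do not say.

Carried over unchanged, this pair's difference would be off by 0.5 kcal/mol, within the 0.7 kcal/mol allowed; and the phenoxy member keeps the lower reaction energy from electronic energy to free energy.

How often such an estimate holds was counted on some computed cases of the class; for further cases it may hold less often.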